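`C=CC[N+:6](=[CH2:3])[O-:9].N#CC[CH:5]=[CH2:4]>>C=CC[N:6]1[CH2:3][CH2:4][C@H:5](CC#N)[O:9]1`

`CC[N+:6](=[CH2:3])[O-:9].N#CC[CH:5]=[CH2:4]>>CC[N:6]1[CH2:3][CH2:4][C@@H:5](CC#N)[O:9]1`

One class holds both reactions shown: taken from left to right as drawn, either one is a 1,3-dipolar cycloaddition of a nitrone to an alkene.

The one group that changes sits on N6: the allyl member carries an allyl group there, the ethyl member an ethyl group. On the left-hand side, that group is bonded straight to N6, an atom whose bonds change. The allyl group has a carbon-carbon double bond at its outer end, one methylene away from N6; the ethyl group has no double bond. The left-hand side of each reaction holds two separate molecules. One is the nitrone, with C3 double-bonded to N6 and O9 singly bonded to N6; N6 has a formal positive charge and O9 a formal negative one. The other is the same alkene in both members, with C4 as its methylene end and C5 carrying the cyanomethyl group. The right-hand side holds one molecule with no formal charges, built round a ring of five atoms: N6, C3, C4, C5 and O9. It has two bonds that the left-hand side lacks: C3-C4 forms and O9-C5 forms. C3-N6 drops to a single bond, and C4-C5 drops to a single bond. On the right-hand side, the changed group is a substituent on the ring nitrogen N6, next to C3 and O9.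

Lower means further towards the negative; at 1.0 kcal/mol or less apart, two reaction energies are too close to call; for both members the reaction energy is taken between the separate, relaxed molecules of the two sides, right-hand side less left-hand side; the reaction energies compared come from the single level B3LYP-D3(BJ)/def2-SVP, for the gas phase; structures are not part of the comparison: reactants and products are those of B3LYP-D3(BJ)/def2-SVP, and so are the harmonic frequencies; the zero-point-corrected energy of a molecule is its electronic energy together with what its harmonic vibrations hold at absolute zero.

The allyl member's reaction energy in electronic energy amounts to -35.7 kcal/mol, the ethyl member's to -33.5 kcal/mol: the allyl member is lower in reaction energy by 2.2 kcal/mol.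

Taken in the zero-point-corrected energy, the reaction energy is -31.2 kcal/mol in the allyl member's case and -29.1 kcal/mol in the ethyl member's; the two differ by 2.1 kcal/mol, with the allyl member the lower.

Run the ethyl member's reaction forwards and the allyl member's backwards, on paper: the energy of that exchange is the ethyl member's reaction energy less the allyl member's.

The step from electronic energy to the zero-point-corrected energy changes the reaction energy of the allyl member by +4.5 kcal/mol and that of the ethyl member by +4.4 kcal/mol; that takes the difference from +2.2 kcal/mol to +2.1 kcal/mol: a change of 0.1 kcal/mol.

The count for this class covers 286 pairs built from 353 reactions: a pair's difference changes by a median of 0.2 kcal/mol, against 4.3 kcal/mol for a reaction energy alone, both as sizes; in eight pairs out of ten the change is 0.5 kcal/mol or less; a lower member is named in electronic energy in 195 pairs; in the zero-point-corrected energy that member stays lower in 190, gives way in none, and the call is too close in 5; that count includes this pair.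

If a further pair from the class is to be judged, take the difference in the zero-point-corrected energy to be its value in electronic energy: within 0.5 kcal/mol of that value eight times out of ten; the ranking is kept in 190 of 195 ranked pairs; one reaction energy alone shifts by 4.3 kcal/mol in the median, at least double the 0.2 kcal/mol of a difference; whether the harmonic treatment is right in itself, these counts do not say.

In this pair the difference changes by 0.1 kcal/mol, within the rule's 0.5 kcal/mol; and the allyl member keeps the lower reaction energy from electronic energy to the zero-point-corrected energy.

How often such an estimate holds was counted on some computed cases of the class; for further cases it may hold less often.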